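In `C/[N:5]=[C:3](\C1CC1)[CH-:4][N+:9]#[C:2]c1ccc(Br)cc1>>C[n:5]1[c:3](C2CC2)[cH:4][n:9][c:2]1-c1ccc(Br)cc1` the bond that has to be made is C2-N5, and no bond has to be broken outright. What is there to start from? The atoms N5, C3, C4, N9 and C2 form an open chain on the left, with a methyl group on N5, a cyclopropyl group on C3 and a bromophenyl group on C2. C4 carries a formal minus charge and N9 a formal plus charge. C2 and N5 stand at the two ends of that chain, so joining them closes a five-membered ring, and the drawn product has no formal charges left.

Does anything else have to change in the drawing? C3-N5, drawn double on the left, drops to a single bond once the ring is written with alternating bonds. In that same writing C4-C3 rises to a double bond. C2-N9, drawn triple on the left, is a ring bond on the right.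

The step drawn here, read from left to right, is a ring closure of a C-imidoyl nitrile ylide to an imidazole.

A sceptic now asks what a barrier for this closure is worth, given that every barrier belongs to some level. The saddle point and the minima on both sides were optimised at B3LYP-D3(BJ)/def2-SVP in the gas phase, and every other level here is a single point on those geometries. Three things are open. What does going to each other level do to the barrier? How high is the barrier at each level? And what energy separates the two ends of the step?

One convention has to be fixed before any number can be read: unless the sentence names something else, read every energy as electronic energy at B3LYP-D3(BJ)/def2-SVP in the gas phase and every barrier as measured from the reactant at its lowest located minimum.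

What does a change of basis set do, with the dispersion term taken off as well? With B3LYP-D3(BJ)/def2-SVP as the reference, B3LYP/6-31G(d)//B3LYP-D3(BJ)/def2-SVP moves the barrier, counted from the reactant at its lowest located minimum, by no more than 1.0 kcal/mol, in electronic energy in the gas phase: the two values count as about the same. And with the dispersion term kept on that same basis set? With B3LYP-D3(BJ)/def2-SVP as the reference, B3LYP-D3(BJ)/6-31G(d)//B3LYP-D3(BJ)/def2-SVP moves the barrier, counted from the reactant at its lowest located minimum, by no more than 0.6 kcal/mol, in electronic energy in the gas phase: the two values count as about the same. What happens with the third basis set? With B3LYP-D3(BJ)/def2-SVP as the reference, B3LYP-D3(BJ)/def2-TZVP//B3LYP-D3(BJ)/def2-SVP moves the barrier, counted from the reactant at its lowest located minimum, by no more than 0.3 kcal/mol, in electronic energy in the gas phase: the two values count as about the same. That leaves two other functionals, each paired with that third basis set. What does the first of them do? With B3LYP-D3(BJ)/def2-SVP as the reference, M06-2X/def2-TZVP//B3LYP-D3(BJ)/def2-SVP moves the barrier, counted from the reactant at its lowest located minimum, by no more than 0.1 kcal/mol, in electronic energy in the gas phase: the two values count as about the same. And the second? With B3LYP-D3(BJ)/def2-SVP as the reference, ωB97X-D/def2-TZVP//B3LYP-D3(BJ)/def2-SVP gives a barrier, counted from the reactant at its lowest located minimum, that is 1.1 kcal/mol higher, in electronic energy in the gas phase.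

A shift alone leaves the sceptic asking for the barriers themselves, so here they are, the reference level and then the others in the same order. On the geometries optimised at B3LYP-D3(BJ)/def2-SVP, the saddle point's and those of the minima on both sides, the barrier in electronic energy above the reactant at its lowest located minimum in the gas phase comes to 1.6 kcal/mol at B3LYP-D3(BJ)/def2-SVP, 2.6 kcal/mol at B3LYP/6-31G(d), 2.2 kcal/mol at B3LYP-D3(BJ)/6-31G(d), 1.9 kcal/mol at B3LYP-D3(BJ)/def2-TZVP, 1.7 kcal/mol at M06-2X/def2-TZVP and 2.7 kcal/mol at ωB97X-D/def2-TZVP.

What, then, separates reactant and product? The calculation starts from a reaction energy of -62.0 kcal/mol between the reactant and the product, each at its lowest located minimum, in electronic energy at B3LYP-D3(BJ)/def2-SVP in the gas phase. Next stands a reaction energy of -60.1 kcal/mol between the reactant and the product, each at its lowest located minimum, in electronic energy at B3LYP/6-31G(d)//B3LYP-D3(BJ)/def2-SVP in the gas phase. With the dispersion term back on that basis set, there is a reaction energy of -62.0 kcal/mol between the reactant and the product, each at its lowest located minimum, in electronic energy at B3LYP-D3(BJ)/6-31G(d)//B3LYP-D3(BJ)/def2-SVP in the gas phase. The third basis set brings a reaction energy of -59.1 kcal/mol between the reactant and the product, each at its lowest located minimum, in electronic energy at B3LYP-D3(BJ)/def2-TZVP//B3LYP-D3(BJ)/def2-SVP in the gas phase. One of the two other functionals yields a reaction energy of -67.1 kcal/mol between the reactant and the product, each at its lowest located minimum, in electronic energy at M06-2X/def2-TZVP//B3LYP-D3(BJ)/def2-SVP in the gas phase. The last of the levels yields a reaction energy of -67.6 kcal/mol between the reactant and the product, each at its lowest located minimum, in electronic energy at ωB97X-D/def2-TZVP//B3LYP-D3(BJ)/def2-SVP in the gas phase.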